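What sits on the reacting atoms of `N#C[c:8]1[cH:9][cH:3]o[cH:2]1.O=C/[CH:4]=[CH:1]/c1ccco1>>N#C[C:8]1=[CH:9][C@@H:3]2O[C@H:2]1[C@@H:1](c1ccco1)[C@@H:4]2C=O`? In the furan carrying the cyano group, the ring oxygen joins C2 to C3, and the cyano group sits on C8, right beside C2. In the aldehyde, the formyl group sits on C4 and a furyl ring sits on C1. What must change can also be read off: C3-C4 and C2-C1 form, C9-C8 rises to a double bond, and C4-C1 drops to a single bond. As drawn, from left to right, this step is a Diels-Alder reaction. At the transition state the reacting atoms form a ring of six atoms, in the endo arrangement, with the formyl group s-cis to the C4-C1 double bond.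

What should these groups do to the climb? The forecaster reasoned that the furan must give up its ring stabilization. It reasoned that the cyano group would make that ring a poorer donor toward an alkene that is itself poor in electrons. The forecaster expected the conjugation of the furyl ring on C1 to be partly sacrificed. It thought this would raise the barrier. Two new sigma bonds in place of two pi bonds should pay, but the lost ring stabilization and conjugation should eat much of that gain.

Before any figure, one has to know which energy is meant. Unless something else is named, an energy here is an electronic energy at ωB97M-V/def2-TZVP on geometries from B3LYP-D3(BJ)/def2-SVP in the gas phase and a barrier is counted from the separated molecules. How high, then, is the saddle point? The calculation finds a barrier of 22.4 kcal/mol above the separated molecules, in electronic energy at ωB97M-V/def2-TZVP//B3LYP-D3(BJ)/def2-SVP in the gas phase. The blind forecast of 26.0 kcal/mol for the barrier in electronic energy above the separated molecules at ωB97M-V/def2-TZVP//B3LYP-D3(BJ)/def2-SVP in the gas phase proved 3.6 kcal/mol too high.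

That figure is a bare electronic energy, so what does vibration do to it? Counting the zero-point energy brings a barrier of 23.5 kcal/mol above the separated molecules, in electronic energy with zero-point energy at ωB97M-V/def2-TZVP//B3LYP-D3(BJ)/def2-SVP in the gas phase. Enthalpy gives a barrier of 23.0 kcal/mol above the separated molecules, in enthalpy at ωB97M-V/def2-TZVP//B3LYP-D3(BJ)/def2-SVP in the gas phase. And once free energy is asked for? The harmonic treatment gives a barrier of 36.7 kcal/mol above the separated molecules, in free energy (harmonic, 1 atm) at ωB97M-V/def2-TZVP//B3LYP-D3(BJ)/def2-SVP in the gas phase. Is that figure safe against the handling of low modes? The treatment after Grimme gives a barrier of 37.6 kcal/mol above the separated molecules, in free energy (low modes after Grimme, 1 atm) at ωB97M-V/def2-TZVP//B3LYP-D3(BJ)/def2-SVP in the gas phase.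

One question remains, the reference state. The standard state of a free energy for dissolved species is a fixed concentration of each species, in place of the fixed pressure used for a gas. With harmonic modes, this state gives a barrier of 34.8 kcal/mol above the separated molecules, in free energy (harmonic, 1 M) at ωB97M-V/def2-TZVP//B3LYP-D3(BJ)/def2-SVP in the gas phase. With low modes after Grimme, it gives a barrier of 35.7 kcal/mol above the separated molecules, in free energy (low modes after Grimme, 1 M) at ωB97M-V/def2-TZVP//B3LYP-D3(BJ)/def2-SVP in the gas phase.

Where does the step lead? The step shows a reaction energy of -6.8 kcal/mol between the separate, relaxed molecules of the two sides, in electronic energy at ωB97M-V/def2-TZVP//B3LYP-D3(BJ)/def2-SVP in the gas phase. The blind forecast of -11.0 kcal/mol for the reaction energy in electronic energy between the separate, relaxed molecules of the two sides at ωB97M-V/def2-TZVP//B3LYP-D3(BJ)/def2-SVP in the gas phase proved 4.2 kcal/mol too low. The path has a reaction energy of -1.0 kcal/mol between the minima at the two ends of the path, in electronic energy at ωB97M-V/def2-TZVP//B3LYP-D3(BJ)/def2-SVP in the gas phase. The geometry level has a reaction energy of 8.1 kcal/mol between the minima at the two ends of the path, in electronic energy at B3LYP-D3(BJ)/def2-SVP in the gas phase.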